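`C[C:6](=O)[OH:2].N[CH:4]=O`

Start with the groups as drawn. C6 in acetic acid carries a methyl group, a doubly bonded oxygen and the hydroxyl oxygen O2; C4 in formamide carries an amino group, a doubly bonded oxygen and the hydrogen H4, its only hydrogen. Both molecules are neutral and open-chain. The reaction as drawn: `C[C:6](=O)[OH:2].N[CH:4]=O>>C[C:6](=O)[C:4](N)=O.[OH2:2]`. The steps of one class all share one pattern of changing bonds between the same elements; in this step a carbon-carbon bond forms, a hydrogen-oxygen bond forms, a carbon-hydrogen bond breaks and a carbon-oxygen bond breaks; the members are steps that start from two molecules, taken from a public data set and computed anew. For the class it counts which bonds change and which of them share an atom, nothing else in the molecules; no member has more than 10 non-hydrogen atoms.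

Acetic acid is a carboxylic acid, and formamide is an amide whose carbonyl carbon bears hydrogen. On the acid side, C6-O2 breaks and the hydroxyl group comes off C6. On the amide side, C4-H4 breaks and H4 comes off C4. H4 goes to the hydroxyl oxygen: O2-H4 forms, and O2, now with two hydrogens, leaves as water. Between the two carbonyl carbons, C6-C4 forms. At the saddle point, C6, O2, H4 and C4 make up a ring of four atoms. The organic product is a chain with two adjacent carbonyl groups: C6 now bears the methyl group, its oxygen and C4, and C4 bears the amino group, its oxygen and C6.

The geometries come from B3LYP-D3(BJ)/def2-SVP; the barriers, electronic energies in the gas phase, count from the separated molecules. This step's barrier is 72.5 kcal/mol at B3LYP/def2-SVP and 67.6 kcal/mol at B3LYP-D3(BJ)/def2-SVP: it moves by -4.9 kcal/mol. The 72 steps of its class computed alike show -5.5 kcal/mol in the median for that change, eight of ten between -7.0 kcal/mol and -4.1 kcal/mol: this step lies inside that span. For a next step computed alike expect the barrier at B3LYP-D3(BJ)/def2-SVP within 1.5 kcal/mol of its barrier at B3LYP/def2-SVP plus the class's median: of the steps counted, eight of ten or more bear that out. If nothing is added, this step's barrier at B3LYP/def2-SVP is 4.9 kcal/mol off the one at B3LYP-D3(BJ)/def2-SVP; adding the median gives 67.0 kcal/mol and leaves 0.6 kcal/mol: within the allowance. This step belongs to the 72 steps counted.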